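Two ketenes, `[O:1]=[C:6]=CCl` and `CO[C:3](C)=[C:4]=O`, combine to `CO[C@]1(C)C(=O)O/C1=C\Cl`: which of the new bonds changes first, where does the transition state lie, and how high is the barrier?

Start with what the drawing shows. One ketene has C3 as its outer carbon, and C3 carries a methoxy group and a methyl group. Next to it stands C4, the central carbon of that ketene, double-bonded to C3 and to its own oxygen. In the other ketene, C6 is the central carbon, double-bonded to O1 on one side and on the other to a carbon that bears the chlorine and a hydrogen. The chlorine thus sits one atom away from C6. The product as drawn holds a four-membered ring with one oxygen among its ring atoms. Two bonds form: C3-C6 forms, and C4-O1 closes the ring. C3-C4 and C6-O1 each drop to a single bond. The carbon bearing the chlorine stays double-bonded to C6, now outside the ring, and C4 keeps its own oxygen as a carbonyl group.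

The step drawn here, read from left to right, is a [2+2] cycloaddition of two ketenes to a 4-alkylidene beta-lactone (the diketene type).

The forecaster reasoned that the lone pair of the methoxy oxygen would push electron density onto C3 (a mistake: that lone pair pushes density toward C4, and C3 is nucleophilic through the ketene's own polarization) and that the methyl group would add a little more. It reasoned that the chlorine would pull density away inductively and that C6 would become still poorer in electrons. The forecaster expected the attack of C3 on C6 to be the first event. The forecaster expected O1 to collapse onto C4 as the second event and close the ring. The forecaster assumed that O1 would become an enolate-like oxygen and C4 an acylium-like center in between. The forecaster argued that the first bond would carry the charge separation and that the second would simply relieve it. The path should then run in two stages, with C3-C6 changing before C4-O1 and C4-O1 forming largely past the barrier. The forecaster pictured the transition state with one bond part made and the other still long, and it judged that point central. The forecaster reasoned that the substitution would bring the barrier down from that of an unsubstituted pair, and it thought that a real cost would remain.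

The answer now turns from the structures to the calculation and takes the questions in the order of the path. Barriers are counted from the complex of the two partners; unless something else is named they are given in electronic energy, in the gas phase, at B3LYP-D3(BJ)/def2-SVP. The bond orders are of Wiberg's kind, in the IAO basis and the charges are IAO charges.

How high is the climb to the transition state? It comes out as a barrier of 12.3 kcal/mol in electronic energy above the complex of the two partners at B3LYP-D3(BJ)/def2-SVP in the gas phase. Beside it stands a barrier of 12.2 kcal/mol in electronic energy above the complex of the two partners at ωB97M-V/def2-TZVP//B3LYP-D3(BJ)/def2-SVP in the gas phase. On the height, the blind forecast of 17.0 kcal/mol for the barrier in electronic energy above the complex of the two partners at B3LYP-D3(BJ)/def2-SVP in the gas phase lies 4.7 kcal/mol over the calculated value.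

Where on the path does that transition state lie? The transition state comes at 33% of the stretch of the path in which the bonds change. The two forming bonds at that point are the next thing to compare. At the transition state, C4-O1 is less advanced than C3-C6. The blind forecast that the transition state would be central does not hold: judged by how far the bond changes have come, the transition state is early.

Next come the lengths and bond orders of C3-C6 and C4-O1 on the far side of the transition state. At 51% of the stretch of the path in which the bonds change the electronic energy at B3LYP-D3(BJ)/def2-SVP in the gas phase is 5.4 kcal/mol above the complex of the two partners, with C3-C6 at 1.63 Å (bond order 0.75), C4-O1 at 2.26 Å (0.26). The ring closure is the thing to watch from here: the distance across C4-O1 and the bond order on it, with C3-C6 beside it. At 98% of that stretch the energy is -26.0 kcal/mol, with C3-C6 at 1.52 Å (bond order 0.91), C4-O1 at 1.45 Å (0.90). The point at 98% of that stretch is not the path's end: its energy stands 11.6 kcal/mol above the minimum at the product end of the path. The calculation gives a -37.6 kcal/mol reaction energy in electronic energy between the minima at the two ends of the path at B3LYP-D3(BJ)/def2-SVP in the gas phase.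

Do the two new bonds change together, or one after the other? C3-C6 reaches half of its change at 34% of the stretch of the path in which the bonds change. C4-O1 reaches half of its change at 68% of that stretch. As to the sequence, the blind forecast that C3-C6 would change before C4-O1 along the path holds: along the path C4-O1 lags behind C3-C6. The forecast that the path would run in two stages does not hold: along the path the bonds change in one stage.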